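In `O=C1CC[N+:9](=[CH2:3])[N-:6]1.CCCC[C:8]#[CH:4]>>CCCC[C:8]1=[CH:4][CH2:3][N:9]2CCC(=O)[N:6]21` the bonds that have to be made are C3-C4 and N6-C8, and no bond has to be broken outright. The step drawn here, read from left to right, is a 1,3-dipolar cycloaddition of an azomethine imine to an alkyne. The azomethine imine is a five-membered ring of two adjacent nitrogens, two methylene carbons and a carbonyl carbon. N9 carries the formal positive charge and an exocyclic double bond to the methylene carbon C3. N6, its ring neighbour, carries the formal negative charge and is bonded to the carbonyl carbon. The partner is a terminal alkyne: C4 bears a hydrogen, and C8 bears an unbranched butyl chain. The methylene carbon C3 is joined to the terminal carbon C4, and N6 is joined to the butyl-bearing C8. C3-N9 drops to a single bond, and C4-C8, a triple bond in the alkyne, is drawn as a double bond in the product. The new ring has five members, C3, C4, C8, N6 and N9, and shares the nitrogen-nitrogen bond with the original ring. Both formal charges are gone, and C3 is now a methylene group between N9 and C4. Electronic energies in the gas phase, barriers from the separated molecules; both levels on geometries from B3LYP-D3(BJ)/def2-SVP. 10.6 kcal/mol at B3LYP/def2-SVP, 2.4 kcal/mol at B3LYP-D3(BJ)/def2-SVP: this step's barrier moves by -8.2 kcal/mol between the two. Eight of ten of the 392 steps of its class computed alike show a move between -10.1 kcal/mol and -7.3 kcal/mol, with a median of -8.6 kcal/mol: this step lies inside that span. For a next step computed alike, put the B3LYP-D3(BJ)/def2-SVP barrier at the B3LYP/def2-SVP barrier plus the class's median, allowance 1.5 kcal/mol: of the steps counted, eight of ten or more bear that out. Before anything is added, this step's two barriers stand 8.2 kcal/mol apart; after the median is added the sum, 2.0 kcal/mol, stands 0.4 kcal/mol away, within the allowance. This step belongs to the 392 steps counted.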